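Student: Which bonds have to be made and broken to get from one side to the other of `Clc1ccccc1[C:8]#[N+:1][N-:4][C:5]1=[C:2]([CH3:3])CCC1>>Clc1ccccc1/[CH:8]=[N:1]/[N:4]=[C:5]1/CCC[C:2]1=[CH2:3]`?

Tutor: H3-C3 has to break and H3-C8 has to form, and both of these bonds belong to one hydrogen, H3. As drawn, from left to right, this step is a [1,6] shift of hydrogen from a methyl group, cis to the dipole on the far carbon of the vinyl group, to the nitrile carbon of an N-vinyl nitrile imine, giving an azine. This shift is one of two rival steps of this nitrile imine, and this calculation does not show it to beat the other, ring closure to a 4H-pyrazole. Take the reactant, `[CH3:3][C:2]1=[C:5]([N-:4][N+:1]#[C:8]c2ccccc2Cl)CCC1`, atom by atom. Its five-membered carbon ring holds C5 and C2, joined by a double bond as drawn, and three methylene carbons complete the ring. C5 carries N4, and C2 carries the methyl carbon C3, which holds H3 and two further hydrogens. N4 bears a formal negative charge and N1 a formal positive charge. N1 is triply bonded to C8, and C8 carries a phenyl ring with a chlorine ortho to the point of attachment. C8 has no hydrogen in this structure. Now the product, `[CH2:3]=[C:2]1CCC/[C:5]1=[N:4]/[N:1]=[CH:8]/c1ccccc1Cl`, which has no formal charges. C3-C2 rises to a double bond, and C3 stands outside the ring as a methylene end. C2-C5 drops to a single bond. C5-N4 rises to a double bond. N1-C8, drawn triple in the reactant, is drawn double in the product, where C8 carries the former H3 beside its phenyl ring. Along the chain of six heavy atoms from C3 to C8, the product shows double and single bonds in turn. All barriers rest on electronic energies from B3LYP-D3(BJ)/def2-SVP; a barrier is counted from the reactant at its lowest located minimum; a solvent model enters by single points alone, on the geometries optimised in the gas phase. For this step a barrier of 26.8 kcal/mol in the gas phase stands beside one of 25.8 kcal/mol in a conductor-like polarizable continuum model of acetonitrile: a change of -1.0 kcal/mol. Across the 99 steps counted in this class, the barrier shifts by a median of -0.7 kcal/mol, in eight of ten steps by -1.1 kcal/mol to -0.3 kcal/mol; this step, itself counted, lies within that span. With a further step of the class in view, take 0.7 kcal/mol off the value in the gas phase, and the result estimates that step's barrier in the conductor-like model of acetonitrile; the margin on that is 0.4 kcal/mol, the span's greatest distance from the median; the margin speaks of the shift alone and leaves open whether the continuum model is right; more than half of the median shift is margin here (0.4 kcal/mol of 0.7 kcal/mol): the direction carries to a further step, the size much less so. For the step at hand, 26.8 kcal/mol less 0.7 kcal/mol gives 26.1 kcal/mol; in the conductor-like model of acetonitrile the calculation finds 25.8 kcal/mol; the gap, 0.3 kcal/mol, lies inside the margin; without the 0.7 kcal/mol of the rule the gap is 1.0 kcal/mol.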